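Student: In `C[SiH:3](C)[CH2:7][C:5](c1c(F)c(F)c(F)c(F)c1F)=[O:4]>>C[SiH:3](C)[O:4][C:5](c1c(F)c(F)c(F)c(F)c1F)=[CH2:7]`, what changes, and how far does the barrier of this step depend on the kind of calculation?

Tutor: Si3-O4 has to be made and Si3-C7 has to be broken. The step drawn here, read from left to right, is a 1,3-shift of a silyl group from carbon to oxygen. Take the reactant from its carbonyl group outward. The reactant is a ketone: its carbonyl carbon C5 holds O4 by a double bond and has two further partners, C7 and a benzene ring. That ring has six carbons; one is joined to C5, and each of the other five bears a fluorine atom. C7 is a methylene carbon with two hydrogens, and it links C5 to Si3. Si3 is a silicon atom that bears two methyl groups and one hydrogen besides C7. In the reactant, O4 has C5 as its one neighbour, and the chain runs Si3, C7, C5, O4, with Si3 and O4 at its two ends and no bond between them. Reactant and product are isomers: no atom enters or leaves, and no hydrogen changes its place. Two further bonds change in the same step. C7-C5 rises to a double bond. C5-O4 drops to a single bond. The fluorinated ring stays on C5, and none of its bonds changes. In the product, O4 bears Si3 and C5, Si3 keeps its two methyl groups and its hydrogen, and C7 has become a methylene end doubly bonded to C5. The product is a silyl enol ether.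

Electronic energies in the gas phase, barriers from the reactant at its lowest located minimum; both levels on geometries from B3LYP-D3(BJ)/def2-SVP. -1.6 kcal/mol: by so much this step's barrier moves from B3LYP-D3(BJ)/def2-SVP, 36.3 kcal/mol, to B3LYP-D3(BJ)/def2-TZVP, 34.7 kcal/mol. Of its class 118 steps are computed alike: for them that move has a median of -1.6 kcal/mol, and eight of ten lie between -2.1 kcal/mol and -1.2 kcal/mol: this step lies inside that span. A next step of this class computed alike: its barrier at B3LYP-D3(BJ)/def2-SVP plus the class's median, give or take 0.5 kcal/mol, is what to expect at B3LYP-D3(BJ)/def2-TZVP: it held in eight of ten or more of these steps. On this step itself 36.3 kcal/mol with the median added gives 34.7 kcal/mol, 0.0 kcal/mol from the 34.7 kcal/mol at B3LYP-D3(BJ)/def2-TZVP: within that allowance; without the median added the miss is 1.6 kcal/mol; this step is one of the 118 steps counted.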